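We begin at the reactant end of the path, where the two molecules stand exactly as drawn: `C=C/[CH:7]=[N+:6](/C)[CH2-:9].C/[CH:1]=[CH:8]/OC(F)(F)F>>C=C[C@@H:7]1[N:6](C)[CH2:9][C@@H:8](OC(F)(F)F)[C@@H:1]1C`.

As drawn, from left to right, this step is a 1,3-dipolar cycloaddition of an azomethine ylide to an alkene.

Let us go through the left-hand side atom by atom and put it on the board. In the ylide, C7 carries a vinyl group and is drawn double to N6. N6 bears a methyl group and a formal positive charge, and it is also joined to C9, a methylene end with a formal negative charge. C7 and C9 are thus the two ends of the unit, with N6 between them. In the alkene, C1 carries a methyl group and is drawn double to C8, and C8 carries the oxygen of the trifluoromethoxy group.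

Now the right-hand side. C7 is joined to C1 and C9 to C8, so a five-membered ring closes, holding N6, C7, C1, C8 and C9. Two bonds form, C7-C1 and C9-C8. C7-N6 drops to a single bond, and C1-C8 drops to a single bond. N6 and C9 are drawn there with no formal charge. The vinyl group stays on C7, the methyl group on C1 and the trifluoromethoxy group on C8, and N6 keeps its methyl group. The path we follow is the exo one. Endo and exo go by the alkene's methyl group here, and not by its ether group.

Two conventions go on the board. Here the level is B3LYP-D3(BJ)/def2-SVP in the gas phase, energies are told in electronic energy and a barrier is measured from the complex of the two partners, save where something else is named. Charges are IAO charges and bond orders are Wiberg bond orders in the IAO basis.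

What do the distances C7-C1 and C9-C8 show on the climb? The point at 24% of the stretch of the path in which the bonds change has an electronic energy at B3LYP-D3(BJ)/def2-SVP in the gas phase of 6.9 kcal/mol above the complex of the two partners, with 2.80 Å for C7-C1 (bond order 0.13), 2.36 Å for C9-C8 (0.22).

Where does the transition state lie? The transition state comes at 33% of the stretch of the path in which the bonds change.

How high is that saddle point? The climb comes out as a 7.4 kcal/mol barrier at B3LYP-D3(BJ)/def2-SVP in the gas phase, in electronic energy, above the complex of the two partners. Beside it stands a 9.3 kcal/mol barrier at ωB97M-V/def2-TZVP//B3LYP-D3(BJ)/def2-SVP in the gas phase, in electronic energy, above the complex of the two partners.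

How far have the two forming bonds come at the saddle point? Early or late is judged here by the bond orders: on average the two forming bonds have come 27% of their way at the transition state (early under 40%, late over 60%), which makes it early; the place on the way, in per cent of the stretch, is a second measure.

The path runs in one stage.

And on the other side of the saddle point, what do C7-C1 and C9-C8 show? The point at 99% of the stretch of the path in which the bonds change has an electronic energy at B3LYP-D3(BJ)/def2-SVP in the gas phase of 34.9 kcal/mol below the complex of the two partners, with 1.80 Å for C7-C1 (bond order 0.85), 1.55 Å for C9-C8 (0.96).

At 99% of that stretch the path is not yet at its end: the energy there lies 12.1 kcal/mol above the minimum at the product end of the path. The step as drawn has a -47.0 kcal/mol reaction energy at B3LYP-D3(BJ)/def2-SVP in the gas phase, in electronic energy, between the minima at the two ends of the path. This step's reaction energy is better taken from ωB97M-V/def2-TZVP, which on the same geometries gives -57.3 kcal/mol.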